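Let us read what sits on the reacting atoms in `Br[c:3]1[cH:1][cH:6]o[cH:4]1.N#CC/[N:7]=[CH:2]/c1ccccc1>>N#CC[N:7]1[C@H:6]2O[C@H:4]([C:3](Br)=[CH:1]2)[C@H:2]1c1ccccc1`. C2 carries a phenyl group, N7 carries a cyanomethyl group, and the bromine sits on C3, the ring neighbour of C4. C4 and C6 are the two ring carbons bonded to the furan oxygen. As drawn, from left to right, this step is a hetero-Diels-Alder reaction of a diene with a heterodienophile. Two bonds form, C4-C2 and C6-N7. C2-N7, C3-C4 and C1-C6 drop to single bonds, and C3-C1 rises to a double bond. The oxygen stays bonded to C4 and C6, so the product is a bridged bicycle.

How hard should this be? The forecaster reasoned that the furan ring would be a reluctant diene because it would have to surrender its stabilization in the transition state. The imine should be a poor dienophile, since no carbonyl or ester group would lower its empty orbital. The forecaster judged the cyanomethyl group too weak to polarize the pi system. The bromine on C3 was thought to be too remote to do more than perturb the diene mildly, but calling it remote was a mistake, as it sits on the diene itself. The forecaster expected a barrier clearly above those of activated dienophiles. For the overall energy, the forecaster reasoned that two sigma bonds would replace the imine pi bond and the furan stabilization. It reasoned that the new carbon-nitrogen single bond would be weaker than a carbon-carbon bond, so the gain should stay small.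

Let us fix our terms: energies are given in electronic energy at ωB97M-V/def2-TZVP//B3LYP-D3(BJ)/def2-SVP in the gas phase and a barrier is counted from the separated molecules, unless something else is named. The saddle point sits at a barrier of 23.0 kcal/mol above the separated molecules, in electronic energy at ωB97M-V/def2-TZVP//B3LYP-D3(BJ)/def2-SVP in the gas phase. On its height: the blind forecast of 30.0 kcal/mol for the barrier in electronic energy above the separated molecules at ωB97M-V/def2-TZVP//B3LYP-D3(BJ)/def2-SVP in the gas phase came out 7.0 kcal/mol too high.

Now we go through the kinds of energy on the board. Next comes a barrier of 24.2 kcal/mol above the separated molecules, in electronic energy with zero-point energy at ωB97M-V/def2-TZVP//B3LYP-D3(BJ)/def2-SVP in the gas phase. We then write a barrier of 23.6 kcal/mol above the separated molecules, in enthalpy at ωB97M-V/def2-TZVP//B3LYP-D3(BJ)/def2-SVP in the gas phase. The free energy enters with a barrier of 38.1 kcal/mol above the separated molecules, in free energy (harmonic, 1 atm) at ωB97M-V/def2-TZVP//B3LYP-D3(BJ)/def2-SVP in the gas phase.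

The treatment of low modes after Grimme gives each vibration an entropy between that of a harmonic oscillator and that of a free rotor, closer to the rotor the softer the vibration, while zero-point energy and enthalpy stay harmonic. With that treatment we have a barrier of 38.9 kcal/mol above the separated molecules, in free energy (low modes after Grimme, 1 atm) at ωB97M-V/def2-TZVP//B3LYP-D3(BJ)/def2-SVP in the gas phase. The other standard state brings a barrier of 36.2 kcal/mol above the separated molecules, in free energy (harmonic, 1 M) at ωB97M-V/def2-TZVP//B3LYP-D3(BJ)/def2-SVP in the gas phase. Its partner with the Grimme treatment is a barrier of 37.0 kcal/mol above the separated molecules, in free energy (low modes after Grimme, 1 M) at ωB97M-V/def2-TZVP//B3LYP-D3(BJ)/def2-SVP in the gas phase.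

Where does the step lead? The step closes with a -4.8 kcal/mol reaction energy between the separate, relaxed molecules of the two sides, in electronic energy at ωB97M-V/def2-TZVP//B3LYP-D3(BJ)/def2-SVP in the gas phase. The blind forecast of -6.0 kcal/mol for the reaction energy in electronic energy between the separate, relaxed molecules of the two sides at ωB97M-V/def2-TZVP//B3LYP-D3(BJ)/def2-SVP in the gas phase came out 1.2 kcal/mol too low, which counts as a hit. We note a 3.9 kcal/mol reaction energy between the minima at the two ends of the path, in electronic energy at ωB97M-V/def2-TZVP//B3LYP-D3(BJ)/def2-SVP in the gas phase. We note too a 9.9 kcal/mol reaction energy between the minima at the two ends of the path, in electronic energy at B3LYP-D3(BJ)/def2-SVP in the gas phase.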